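Which groups sit on or next to the reacting atoms of `C1CC1[N+:8](=[CH2:9])[O-:3].C[C:5]([N+](=O)[O-])=[CH2:7]>>C[C@@:5]1([N+](=O)[O-])[CH2:9][N:8](C2CC2)[O:3][CH2:7]1`? The step drawn here, read from left to right, is a 1,3-dipolar cycloaddition of a nitrone to an alkene.

What does the nitrone bring? In `C1CC1[N+:8](=[CH2:9])[O-:3]`, N8 bears a cyclopropyl group, O3 and the methylene end C9. N8 carries the formal positive charge and O3 the formal negative charge.

What does the alkene bring? In `C[C:5]([N+](=O)[O-])=[CH2:7]`, C5 bears a methyl group and a nitro group, while its partner C7 is a methylene end with hydrogens alone as substituents.

Which bonds change between these atoms? C9-C5 forms, joining the methylene end of the nitrone to the substituted alkene carbon. O3-C7 forms, joining the oxygen to the methylene end of the alkene. C9-N8 drops to a single bond, and C5-C7 drops to a single bond.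

What does the product look like? In `C[C@@:5]1([N+](=O)[O-])[CH2:9][N:8](C2CC2)[O:3][CH2:7]1`, a five-membered ring runs through C5, C9, N8, O3 and C7. N8 and O3 carry no formal charge there. C5 is bonded to the methyl group, the nitro group, C9 and C7, and it is drawn with a defined configuration.

Barriers are told in electronic energy, at B3LYP-D3(BJ)/def2-SVP; the zero of every barrier is the separated molecules; a solvent model enters by single points alone, on the geometries optimised in the gas phase. In a conductor-like polarizable continuum model of acetonitrile this step's barrier is 5.2 kcal/mol; in the SMD (solvation model based on density) continuum model of acetonitrile it is 4.4 kcal/mol: the change of model shifts the barrier by -0.8 kcal/mol. Among the steps counted for the class, 513 in all, the median of the shifts is -0.6 kcal/mol, and -1.0 kcal/mol to -0.1 kcal/mol is the span of eight in ten; this step, itself counted, lies within that span. With a further step of the class in view, the class's rule gives that step's barrier in the SMD model of acetonitrile as the one in the conductor-like model of acetonitrile less 0.6 kcal/mol, plus or minus 0.5 kcal/mol, the span's greatest distance from the median; such a margin leaves each model's own error aside; with 0.5 kcal/mol of margin on 0.6 kcal/mol, eight cases of ten share the sign of the shift, while its size runs from -1.0 kcal/mol to -0.1 kcal/mol. On the present step 5.2 kcal/mol less 0.6 kcal/mol comes out at 4.6 kcal/mol, and the calculation in the SMD model of acetonitrile has 4.4 kcal/mol, a distance of 0.2 kcal/mol, inside the margin; with nothing taken off the gap would be 0.8 kcal/mol. This step's numbers are for its exo transition state.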